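In `N#CC[C:3]1=[CH:2][CH:1]=[CH:9][C@H:4]1[SiH3:7]>>N#CC[C@:3]1([SiH3:7])[CH:2]=[CH:1][CH:9]=[CH:4]1` the bond to be made is Si7-C3 and the bond to be broken is Si7-C4. Si7 is the silicon of the silyl group, and this is the one group that changes its place: the reactant and the product are isomers, and the step runs inside one molecule.

What carries the silicon? Five carbons, C3, C2, C1, C9 and C4, form a five-membered ring as drawn, a cyclopentadiene ring on both sides of the arrow. In the reactant C4 is the saturated ring atom, with Si7 and one hydrogen on it, and C3 is a doubly bonded ring atom that bears the cyanomethyl group. C3 and C4 are neighbours in the ring, so Si7 passes from one ring atom to the next.

What must the rest of the ring do? In the product C3 carries four single bonds, to C2, to C4, to the methylene of the cyanomethyl group and to Si7, so C3-C2 drops to a single bond. C4 keeps its hydrogen and its two ring neighbours and nothing else, so C4-C9 rises to a double bond. The pair C1-C9 and C2-C1 changes as well: C1-C9 drops to a single bond and C2-C1 rises to a double bond. The ring holds two double bonds on each side of the arrow, at other places in the product.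

Does anything else change? The cyano group and its methylene keep all their bonds.

How high is the saddle point between these two structures?

No structure was relaxed in a solvent: each number there rests on single points at the gas-phase geometries and is set against the gas phase; energies are electronic, at B3LYP-D3(BJ)/def2-SVP, the barrier counted from the minimum at the reactant end of the path; 0.5 kcal/mol or less counts as about the same. The calculation finds a barrier of 15.4 kcal/mol in the gas phase for the passage of Si7 from C4 to C3. In acetonitrile the conductor-like model raises the barrier by 0.4 kcal/mol and SMD raises it by 0.4 kcal/mol: both count as about the same as in the gas phase. In toluene the conductor-like model raises the barrier by 0.2 kcal/mol and SMD raises it by 0.3 kcal/mol: both count as about the same as in the gas phase. Acetonitrile and toluene leave the barrier about where the other does, 0.2 kcal/mol apart, both in the conductor-like model.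

The charges are IAO charges. The labelled atoms are the ring carbons C1, C2, C3, C4 and C9 and the silicon Si7, and at them Si7-C3 forms, Si7-C4 breaks, C4-C9 and C2-C1 rise to double bonds, and C3-C2 and C1-C9 drop to single bonds. Signs aside, the labelled atoms bear about as much charge at the transition state as at the reactant end of the path. Take 100 steps computed alike whose labelled atoms bear about as much charge, signs aside, at the transition state: acetonitrile in the conductor-like model lowers the barrier in 51 of them, leaves it about the same in 33 and raises it in 16; this step is among the 33 with about the same barrier; in SMD acetonitrile leaves this step's barrier about the same.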